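`O=[C:6]([CH:2]=[N+:9]=[N-:5])[CH2:3]CCc1ccccc1>>[N:5]#[N:9].O=[C:6]=[CH:2][CH2:3]CCc1ccccc1`

`O=[C:6]([CH:2]=[N+:9]=[N-:5])[CH2:3]CF>>[N:5]#[N:9].O=[C:6]=[CH:2][CH2:3]CF`

As drawn, from left to right, either reaction is a Wolff rearrangement.

The one change between the two structures is a terminal group: the benzyl member carries a benzyl group where the fluoro member carries a fluoro group, and the labelled atoms are the same in both. Each molecule is an alpha-diazo ketone. The carbonyl carbon C6 bears its oxygen and two carbon neighbours: the diazo carbon C2, which holds one hydrogen and is bonded to N9, and the methylene carbon C3, which starts the side chain. N9 is the central nitrogen of the diazo unit and carries the formal positive charge; the terminal N5 carries the formal negative charge. In both reactions C3-C6 breaks and C3-C2 forms, which gives C3 the new carbon partner C2 in place of C6. C2-N9 breaks as well, C6-C2 rises to a double bond, and N5-N9 rises to a triple bond. The changed group stands on the unlabelled methylene carbon bonded to C3. It therefore sits on no reacting atom and on no atom that gains or loses a bond as drawn; one carbon lies between it and C3. The products of both reactions are dinitrogen, made of N5 and N9, and a ketene that carries the side chain on C2 through C3.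

A gap is called only where it is larger than 1.0 kcal/mol; for either member a barrier is the height above the reactant at its lowest located minimum; the geometries come from B3LYP-D3(BJ)/def2-SVP for both kinds of energy, the harmonic frequencies from the same level; every barrier below is computed at B3LYP-D3(BJ)/def2-SVP in the gas phase; the free energies are for 298.15 K, each molecule taken as an ideal gas at 1 atm.

In electronic energy, the benzyl member has a barrier of 43.6 kcal/mol and the fluoro member one of 44.6 kcal/mol; at 1.0 kcal/mol apart the two are too close to call.

The barriers in free energy are 38.0 kcal/mol for the benzyl member and 39.1 kcal/mol for the fluoro member; between the two lies a gap of 1.1 kcal/mol, the benzyl member being the lower.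

The benzyl member's barrier moves by -5.6 kcal/mol from electronic energy to free energy, the fluoro member's by -5.5 kcal/mol; the gap, the fluoro member's barrier less the benzyl member's, goes from +1.0 kcal/mol to +1.1 kcal/mol: a move of 0.1 kcal/mol.

With 65 pairs of 69 reactions of this class counted, a gap moves by 1.0 kcal/mol in the median where a barrier moves by 5.0 kcal/mol (sizes alone), and by 1.9 kcal/mol or less in eight pairs of ten; 24 of the pairs have a gap that is called in electronic energy: in free energy the order is kept in 16 of these, turned round in 1 and too close to call in 7; this pair is one of those counted.

For a further pair of this class, take the gap in electronic energy as the estimate of the gap in free energy, usually to within 1.9 kcal/mol; against a gap's 1.0 kcal/mol, a barrier's own median move is 5.0 kcal/mol: twice as much or more; the 1.9 kcal/mol comes from the spread of the gaps' moves and says nothing of the error of the harmonic treatment.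

With 0.1 kcal/mol, the move of this pair's gap lies within the allowance of 1.9 kcal/mol; the order of the two is too close to call in electronic energy and called in free energy, with the benzyl member the lower.

How often such an estimate holds was counted on some computed cases of the class; for further cases it may hold less often.

Outside that comparison, on the same geometries, the more reliable ωB97M-V/def2-TZVP gives electronic barriers of 33.2 kcal/mol for the benzyl member and 33.2 kcal/mol for the fluoro member. In free energy, by the same corrections as above, they become 27.6 kcal/mol for the benzyl member and 27.7 kcal/mol for the fluoro member, so there the two barriers are too close to rank.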